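Read the step as drawn, `FC(F)/[C:8](=[CH:3]\COC[CH:4]=[CH2:7])[CH:9]=[CH2:5]>>FC(F)[C:8]1=[CH:9][CH2:5][CH2:7][C@@H:4]2COC[C@H:3]21`: a difluoromethyl group sits on C8, and C8 stands inside the chain of C3, C8, C9 and C5. C3 carries a hydrogen and a methylene group, and that methylene runs through an ether oxygen and another methylene to C4. C4 carries a hydrogen, while C5 and C7 are methylene ends.

Which bonds change? C3-C4 and C5-C7 are the two bonds that form. C3-C8, C9-C5 and C4-C7 each drop to a single bond, and C8-C9 rises to a double bond. In the product, C3, C8, C9, C5, C7 and C4 make a six-membered ring, and C3 and C4 also belong to a five-membered ring with the oxygen.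

As drawn, from left to right, this step is an intramolecular Diels-Alder reaction.

The saddle point and the minima on both sides were optimised at B3LYP-D3(BJ)/def2-SVP, and the ring fusion at the saddle point is trans. Every other level named from here on is a single point on those structures.

How high is the barrier at the level of the geometry, and what is the reaction energy there? Energies are given in electronic energy at B3LYP-D3(BJ)/def2-SVP in the gas phase and a barrier is counted from the reactant at its lowest located minimum, unless something else is named. The calculation finds a barrier that comes to 19.6 kcal/mol above the reactant at its lowest located minimum, in electronic energy at B3LYP-D3(BJ)/def2-SVP in the gas phase. For the step as a whole, it has a -38.1 kcal/mol reaction energy between the reactant and the product, each at its lowest located minimum, in electronic energy at B3LYP-D3(BJ)/def2-SVP in the gas phase.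

What does B3LYP/def2-SVP give for this step? Here the step has a barrier that comes to 24.1 kcal/mol above the reactant at its lowest located minimum, in electronic energy at B3LYP/def2-SVP//B3LYP-D3(BJ)/def2-SVP in the gas phase. It also comes with a -35.5 kcal/mol reaction energy between the reactant and the product, each at its lowest located minimum, in electronic energy at B3LYP/def2-SVP//B3LYP-D3(BJ)/def2-SVP in the gas phase. With B3LYP-D3(BJ)/def2-SVP as the reference, B3LYP/def2-SVP//B3LYP-D3(BJ)/def2-SVP gives a barrier, counted from the reactant at its lowest located minimum, that is 4.5 kcal/mol higher, in electronic energy in the gas phase.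

Which values belong to ωB97X-D/def2-SVP? This single point shows a barrier that comes to 22.9 kcal/mol above the reactant at its lowest located minimum, in electronic energy at ωB97X-D/def2-SVP//B3LYP-D3(BJ)/def2-SVP in the gas phase. The step then carries a -46.6 kcal/mol reaction energy between the reactant and the product, each at its lowest located minimum, in electronic energy at ωB97X-D/def2-SVP//B3LYP-D3(BJ)/def2-SVP in the gas phase. With B3LYP-D3(BJ)/def2-SVP as the reference, ωB97X-D/def2-SVP//B3LYP-D3(BJ)/def2-SVP gives a barrier, counted from the reactant at its lowest located minimum, that is 3.3 kcal/mol higher, in electronic energy in the gas phase.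

The next question concerns ωB97X-D/6-311+G(d,p): what stands there? The computed step has a barrier that comes to 23.7 kcal/mol above the reactant at its lowest located minimum, in electronic energy at ωB97X-D/6-311+G(d,p)//B3LYP-D3(BJ)/def2-SVP in the gas phase. Beside it stands a -42.7 kcal/mol reaction energy between the reactant and the product, each at its lowest located minimum, in electronic energy at ωB97X-D/6-311+G(d,p)//B3LYP-D3(BJ)/def2-SVP in the gas phase. With B3LYP-D3(BJ)/def2-SVP as the reference, ωB97X-D/6-311+G(d,p)//B3LYP-D3(BJ)/def2-SVP gives a barrier, counted from the reactant at its lowest located minimum, that is 4.1 kcal/mol higher, in electronic energy in the gas phase.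

Still open is M06-2X/6-311+G(d,p): what does it give? For the saddle point, the answer comes as a barrier that comes to 22.4 kcal/mol above the reactant at its lowest located minimum, in electronic energy at M06-2X/6-311+G(d,p)//B3LYP-D3(BJ)/def2-SVP in the gas phase. The step as a whole shows a -40.0 kcal/mol reaction energy between the reactant and the product, each at its lowest located minimum, in electronic energy at M06-2X/6-311+G(d,p)//B3LYP-D3(BJ)/def2-SVP in the gas phase. With B3LYP-D3(BJ)/def2-SVP as the reference, M06-2X/6-311+G(d,p)//B3LYP-D3(BJ)/def2-SVP gives a barrier, counted from the reactant at its lowest located minimum, that is 2.8 kcal/mol higher, in electronic energy in the gas phase.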